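Let us start with what stands on the board. `C[c:4]1nc[cH:1][n:5][n:6]1` is a six-membered ring with three nitrogens. C4 carries a methyl group and is bonded to N6, C1 carries a hydrogen and is bonded to N5, and N5 and N6 are neighbours. In `[CH:8]#[C:7]Br`, C7 carries the bromine and C8 carries a hydrogen.

We write the whole step out: `C[c:4]1nc[cH:1][n:5][n:6]1.Br[C:7]#[CH:8]>>C[c:4]1nc[cH:1][cH:8][c:7]1Br.[N:5]#[N:6]`. Reading across the arrow, we see that two bonds form and two break. C4-C7 and C1-C8 are the new bonds, while C4-N6 and N5-C1 break. N5 and N6 stay bonded to each other and leave as `N#N`. The new six-membered ring has one nitrogen, and the methyl group and the bromine end up on neighbouring ring carbons.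

As drawn, from left to right, this step is a Diels-Alder reaction of a triazine or pyridazine with an alkyne in which dinitrogen leaves in the same kinetic step. From the saddle point the path followed at this level leads down to the aromatic ring and dinitrogen and passes the bicyclic adduct's geometry without stopping at a minimum.

So we have one saddle point to think about, and we can put our questions to it. How high does it stand above the separated molecules? What does each other level do to that barrier? And what becomes of the reaction energy from level to level?

The saddle point and the minima on both sides are optimised at B3LYP-D3(BJ)/def2-SVP, and every other level here is a single point on those geometries. Before we put up any energy, we fix the convention: the level is B3LYP-D3(BJ)/def2-SVP in the gas phase, the energies are given in electronic energy and a barrier is counted from the separated molecules, unless something else is named.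

We take the shifts line by line. On the first line of the board, from B3LYP-D3(BJ)/def2-SVP to B3LYP/6-31G(d)//B3LYP-D3(BJ)/def2-SVP the barrier, counted from the separated molecules, rises by 7.6 kcal/mol; both barriers are in electronic energy in the gas phase. On the second line, from B3LYP-D3(BJ)/def2-SVP to B3LYP/def2-SVP//B3LYP-D3(BJ)/def2-SVP the barrier, counted from the separated molecules, rises by 8.8 kcal/mol; both barriers are in electronic energy in the gas phase. On the third line, from B3LYP-D3(BJ)/def2-SVP to M06-2X/6-31G(d)//B3LYP-D3(BJ)/def2-SVP the barrier, counted from the separated molecules, rises by 1.5 kcal/mol; both barriers are in electronic energy in the gas phase. On the fourth line, from B3LYP-D3(BJ)/def2-SVP to PBE0-D3(BJ)/def2-SVP//B3LYP-D3(BJ)/def2-SVP the barrier, counted from the separated molecules, falls by 2.4 kcal/mol; both barriers are in electronic energy in the gas phase. And on the fifth line, from B3LYP-D3(BJ)/def2-SVP to PBE0-D3(BJ)/def2-TZVP//B3LYP-D3(BJ)/def2-SVP the barrier, counted from the separated molecules, moves by 0.3 kcal/mol: the two values count as about the same; both barriers are in electronic energy in the gas phase.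

Beside those lines go the barriers themselves, in that order, with the geometry's own level at the head: on the geometries optimised at B3LYP-D3(BJ)/def2-SVP, the saddle point's and those of the minima on both sides, the barrier in electronic energy above the separated molecules in the gas phase comes to 20.8 kcal/mol at B3LYP-D3(BJ)/def2-SVP, 28.4 kcal/mol at B3LYP/6-31G(d), 29.6 kcal/mol at B3LYP/def2-SVP, 22.3 kcal/mol at M06-2X/6-31G(d), 18.4 kcal/mol at PBE0-D3(BJ)/def2-SVP and 20.5 kcal/mol at PBE0-D3(BJ)/def2-TZVP.

Now the reaction energies, down the board in that order again. At the head of the column we write a reaction energy of -104.8 kcal/mol at B3LYP-D3(BJ)/def2-SVP in the gas phase, in electronic energy, between the separate, relaxed molecules of the two sides. The first line carries a reaction energy of -102.9 kcal/mol at B3LYP/6-31G(d)//B3LYP-D3(BJ)/def2-SVP in the gas phase, in electronic energy, between the separate, relaxed molecules of the two sides. The second line carries a reaction energy of -101.3 kcal/mol at B3LYP/def2-SVP//B3LYP-D3(BJ)/def2-SVP in the gas phase, in electronic energy, between the separate, relaxed molecules of the two sides. On the third line stands a reaction energy of -107.4 kcal/mol at M06-2X/6-31G(d)//B3LYP-D3(BJ)/def2-SVP in the gas phase, in electronic energy, between the separate, relaxed molecules of the two sides. The fourth line carries a reaction energy of -105.9 kcal/mol at PBE0-D3(BJ)/def2-SVP//B3LYP-D3(BJ)/def2-SVP in the gas phase, in electronic energy, between the separate, relaxed molecules of the two sides. And the fifth line closes the column with a reaction energy of -105.0 kcal/mol at PBE0-D3(BJ)/def2-TZVP//B3LYP-D3(BJ)/def2-SVP in the gas phase, in electronic energy, between the separate, relaxed molecules of the two sides.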